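`CC(C)/[CH:4]=[S+:8]/[O-:6].C[C:2](C)=[CH:9]C=O>>CC(C)[C@@H:4]1[S:8][O:6][C@@H:9](C=O)[C:2]1(C)C`

`CC(C)/[CH:4]=[S+:8]/[O-:6].C[C:2](C)=[CH:9]C(F)F>>CC(C)[C@H:4]1[S:8][O:6][C@H:9](C(F)F)[C:2]1(C)C`

The two reactions shown share their class: either one, taken from left to right as drawn, is a 1,3-dipolar cycloaddition of a sulfine (a thiocarbonyl oxide) to an alkene.

The single change between the two reactions is the group on C9: a formyl group in the formyl member, a difluoromethyl group in the difluoromethyl member. Two molecules stand on the left-hand side of each reaction. One is the sulfine, common to both members, with an isopropyl group on C4, a double bond C4-S8, and O6 on S8, drawn with a positive charge on S8 and a negative charge on O6. The other is an alkene: C2 carries two methyl groups and is double-bonded to C9, and C9 carries a hydrogen and the varied group. One molecule stands on the right-hand side, an uncharged five-membered ring with the atoms C4, S8, O6, C9 and C2 in that order. Two bonds form, C4-C2 and O6-C9. C4-S8 drops to a single bond, and C2-C9 drops to a single bond. On the left-hand side the varied group sits on C9, one end of the double bond C2-C9. On the right-hand side it sits on C9 as well, a ring carbon bonded to C2 and carrying the new bond to O6.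

A difference of 1.0 kcal/mol or less is too close to call; above that, the lower reaction energy is the more negative or less positive one; the four numbers rest on the structures optimised at B3LYP-D3(BJ)/def2-SVP; the four reaction energies are electronic energies, computed for the gas phase; one definition serves both members: right-hand side less left-hand side, taken between the separate, relaxed molecules of the two sides.

The reaction energies at M06-2X/def2-TZVP are -30.0 kcal/mol (the formyl member) and -33.1 kcal/mol (the difluoromethyl member): the difluoromethyl member is lower in reaction energy by 3.1 kcal/mol.

At ωB97M-V/def2-TZVP the formyl member shows a reaction energy of -29.3 kcal/mol, the difluoromethyl member one of -32.2 kcal/mol, so that the difluoromethyl member lies 2.9 kcal/mol lower.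

On paper, the difluoromethyl member's reaction forwards and the formyl member's backwards add up to an exchange, whose energy is the difluoromethyl member's reaction energy less the formyl member's.

As the level changes, the formyl member's reaction energy shifts by +0.7 kcal/mol, the difluoromethyl member's by +0.9 kcal/mol; the difference was -3.1 kcal/mol and becomes -2.9 kcal/mol: a change of 0.2 kcal/mol.

In this class, where 480 pairs of 376 reactions are counted, by size, reaction energies shift by 0.6 kcal/mol in the median and differences change by 0.3 kcal/mol; eight in ten differences change by no more than 0.7 kcal/mol; of 354 pairs with a lower member at M06-2X/def2-TZVP, that member is still the lower at ωB97M-V/def2-TZVP in 334, the other one in none, and the call is too close in 20; this pair was itself counted.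

For a pair of the class that was not counted, the difference at ωB97M-V/def2-TZVP can be put equal to the one at M06-2X/def2-TZVP, a rule that is off by 0.7 kcal/mol or less eight times out of ten; the ranking is kept in 334 of 354 ranked pairs; one reaction energy alone shifts by 0.6 kcal/mol in the median, at least double the 0.3 kcal/mol of a difference; agreement between the two settings is counted; the accuracy of either level is a separate matter.

For this pair the rule is off by 0.2 kcal/mol, a miss within the 0.7 kcal/mol that covers eight pairs in ten; at M06-2X/def2-TZVP as at ωB97M-V/def2-TZVP, the lower reaction energy belongs to the difluoromethyl member.

How often such an estimate holds was counted on some computed cases of the class; for further cases it may hold less often.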